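Every bond survives the step in the three molecules below, and the structure at the end is drawn exactly as the structure at the start. Each shows a biaryl-type turn through the plane. Only the angle about one axis bond, together with whatever that turn carries along, separates the points on each path. Behind both geometries and energies stands OrbMol v2 (a neural network potential).

The first molecule is `[CH:2](/[c:5]1[c:8]([n:3]c2n1CCS2)-[c:1]1[c:7](Cl)sc(Cl)[cH:6]1)=N\N/C(=N\[H])N`, case A. Its axis C8-C1 joins an imidazole ring, fused to a saturated ring holding sulfur, to a thiophene ring carrying two chlorines, and a hydrazone chain ending in a guanidine group leaves the imidazole ring. Of the four atoms beside the axis of case A, N3 is bare, C5 bears an alkene or imine carbon, C6 bears a hydrogen and C7 bears a chlorine. In the flat form of case A C5 lines up with C6, and N3 with C7.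

The second is `N(/N=[CH:17]/[c:10]1[c:9]([cH:14]ccc1)-[c:15]1[cH:16]ccc[c:11]1[Cl:12])c1c(cncc1Cl)Cl`, case B. Its axis C15-C9 joins two benzene rings. A hydrazone chain runs from the ring of C9 to a pyridine ring with two chlorines, and the ring of C15 carries one chlorine of its own. Next to the axis of case B, C10 bears an alkene or imine carbon, C14 bears a hydrogen, C11 bears a chlorine and C16 bears a hydrogen. Going through the plane brings C11 of case B past C14 and C16 past C10. C10-C17 of case B turns as well on the way.

The third is `Clc1c[cH:22][c:21]([c:19](Cl)c1)-[n:24]1[n:20]c(c(C)[c:25]1-[c:23]1ccc(Cl)cc1)-c1oc(nn1)-c1cccs1`, case C. Here the axis starts at a ring nitrogen: N24-C21 joins a pyrazole ring to a benzene ring with two chlorines. The pyrazole ring also carries a methyl group, a chlorophenyl ring and an oxadiazole ring, and that oxadiazole ring bears a thiophene ring. Of the four atoms beside the axis of case C, C19 bears a chlorine, C22 bears a hydrogen, C25 bears an aryl ring and N20 is bare. In the flat form of case C C25 lines up with C22, and N20 with C19. C25-C23 of case C turns as well on the way.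

How do the three barriers rank? The twist angle across each axis traces the path from one end to the other. The twist about C8-C1 of case A moves from about 50° through 5° at the top of the barrier to about 50°. In the starting form the twist about C15-C9 of case B is about 70°, at the top of the barrier 6°, in the final form about 80°. In the starting form the twist about N24-C21 of case C is about 70°, at the top of the barrier 0°, in the final form about 70°. One contact per molecule completes the geometric picture. On the edge where C5 of case A faces C6, the closest contact at the top of the barrier is H2···H6 at 1.89 Å. At the top of the barrier, where C11 of case B meets C14, Cl12···H14 is down to 2.24 Å. At the top of the barrier, where C25 of case C meets C22, C23···H22 is down to 2.20 Å.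

Barriers start from the starting minimum, in gas-phase electronic energy. The calculation assigns a barrier of 4.1 kcal/mol for case A and a climb of 11.2 kcal/mol to the saddle point for case C. The remaining path requires a climb of 20.0 kcal/mol to the saddle point for case B. A single starting conformer stands behind each barrier. Each path also returns an end energy. The end of case A lies at 0.0 kcal/mol against the start, which counts as level. The end of case B lies at 0.4 kcal/mol against the start, which counts as level. The end minus the start of case C comes to 0.1 kcal/mol, and the two count as level. The barriers rise in the order case A, case C, case B. The ranking covers the three values as they stand. These are different molecules, so a gap in barrier need not come from the axis alone. The values above are the entire basis for the ranking. A single transition state was computed in each molecule, and more may exist. One further note concerns the reference behind these energies. The potential was fitted to ωB97M-V in def2-TZVPD.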